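`[N-:9]=[N+:7]=[O:5].COB(OC)[CH:1]=[CH2:3]`

The ring in which the bonds change takes in five atoms, C1, C3, O5, N7 and N9, labelled in `[N-:9]=[N+:7]=[O:5].COB(OC)[CH:1]=[CH2:3]>>COB(OC)[C@@H:1]1[N:9]=[N:7][O:5][CH2:3]1`. One molecule is nitrous oxide, an unbranched chain of three atoms with N7 in the middle: N9 at one end carries the formal negative charge, N7 carries the formal positive charge, and O5 stands at the other end, joined to N7 by a double bond. The other molecule is dimethyl vinylboronate, an alkene with its double bond between C1 and C3. C1 carries one hydrogen and the boron atom, which bears two methoxy groups; C3 is the unsubstituted methylene end, with two hydrogens. Two bonds form: O5 attaches to the methylene carbon in the new bond O5-C3, and N9 attaches to the boron-bearing carbon in the new bond N9-C1. C3-C1 drops to a single bond, and O5-N7 drops to a single bond. The product holds a new five-membered ring with the formal charges gone; C1 is now a stereocentre bearing the boron group, and O5 is a ring oxygen with two single bonds.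

This reaction's class has a card (a summary in numbers, counted over reactions of one class), which rests on 33 reactions of our own computing; each is, as drawn, a 1,3-dipolar cycloaddition of nitrous oxide to an alkene; without exception they pair nitrous oxide with N-allylmaleimide, or a monosubstituted or 1,1-disubstituted alkene; the card takes, of each reaction, the path that bonds the substituted carbon of the alkene to the nitrogen end of the dipole. All energies here are electronic, at ωB97M-V/def2-TZVP//B3LYP-D3(BJ)/def2-SVP in the gas phase, and a barrier is measured from the separated molecules. Eight of ten barriers of the card lie between 27.2 kcal/mol and 31.8 kcal/mol; the median is 28.8 kcal/mol. For a member left out, the estimate by the others' median lies 1.6 kcal/mol from its calculated barrier on the mean; it comes within two kcal/mol for 73% of the members. For this reaction, left out of the count, the card says 28.8 kcal/mol. The calculation on this reaction itself puts the barrier at 25.3 kcal/mol. That lies under the lower end of the span of the card's middle eight tenths. By 3.5 kcal/mol the estimate is too high: a miss larger than the card's mean error, 1.6 kcal/mol. At the saddle point, eight of ten of the card's reactions show O5-C3 at 1.97 Å to 2.07 Å; estimate 2.02 Å, calculation 2.01 Å; eight of ten of the card's reactions show N9-C1 at 2.02 Å to 2.07 Å; estimate 2.05 Å, calculation 2.06 Å.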